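Which bonds does the step `CS[C:3](=[S:7])[O:1][C@H:2](C=O)[CH2:8]C(F)(F)F>>CS[C:3]([SH:7])=[O:1].O=C/[CH:2]=[CH:8]\C(F)(F)F` make and break, and what stands at its reacting atoms? The step drawn here, read from left to right, is a Chugaev elimination. H8-S7 forms, while H8-C8 and C2-O1 break: H8 passes from C8 to S7, and O1 leaves C2. C3-S7 drops to a single bond, O1-C3 rises to a double bond, and C8-C2 rises to a double bond. The reactant `CS[C:3](=[S:7])[O:1][C@H:2](C=O)[CH2:8]C(F)(F)F` is a dithiocarbonate ester: C3 carries a methylsulfanyl group, the doubly bonded sulfur S7 and the singly bonded oxygen O1. O1 links C3 to C2, a stereocentre that also carries a formyl group and a hydrogen atom. C8, the neighbour of C2, is a methylene carbon carrying H8, a second hydrogen atom and a trifluoromethyl group. Two molecules stand on the product side. One, `CS[C:3](=[O:1])[SH:7]`, has C3 bearing the methylsulfanyl group, the carbonyl oxygen O1 and the thiol sulfur S7, which holds the former H8. The other, `O=C/[CH:2]=[CH:8]\C(F)(F)F`, is an unsaturated aldehyde: C2 bears the formyl group and one hydrogen atom, and C8 bears the trifluoromethyl group and one hydrogen atom. Both levels are run on one set of geometries, from B3LYP-D3(BJ)/def2-SVP; reaction energies are differences between the separate, relaxed molecules of the two sides; all energies are electronic energies in the gas phase. For this step the calculation gives a reaction energy of 16.5 kcal/mol at M06-2X/def2-TZVP and of 15.6 kcal/mol at ωB97M-V/def2-TZVP: the reaction energy shifts by -0.9 kcal/mol. Over 224 counted steps of this class, the shift has a median of -0.8 kcal/mol, eight of ten from -1.3 kcal/mol to -0.3 kcal/mol; this step, one of those counted, lies inside that span. For a further step in this class, the reaction energy at ωB97M-V/def2-TZVP is estimated as the one at M06-2X/def2-TZVP less 0.8 kcal/mol, usually to within 0.5 kcal/mol, as far as that span reaches from the median; such a margin covers the move from one level to the other and says nothing of the error left at the second; the margin, 0.5 kcal/mol, is more than half of the median's 0.8 kcal/mol: the rule tells which way the reaction energy shifts rather than by how much. On this step: 16.5 kcal/mol less 0.8 kcal/mol gives 15.7 kcal/mol; at ωB97M-V/def2-TZVP the calculation gives 15.6 kcal/mol; the two values lie 0.1 kcal/mol apart, inside the margin; if the 0.8 kcal/mol is left out, the gap comes to 0.9 kcal/mol.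

How often such an estimate holds was counted on some computed cases of the class; for further cases it may hold less often.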